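Which groups sit on the reacting atoms? In `C[C:3](C)=[S+:2][O-:5]` C3 carries two methyl groups and a double bond to S2, and S2 in turn carries O5. S2 bears a formal positive charge and O5 a formal negative one, and the three atoms in a row, C3, S2 and O5, make up the working end of this partner.

And the other partner? In `COC[C:1](C(=O)OC)=[CH2:8]` C1 carries a methoxymethyl group and a methyl ester group, and a double bond joins it to C8. C8 is a methylene end with two hydrogens and no other group. Both substituents stand on the same alkene carbon, and this partner offers two atoms, C1 and C8.

What does the product as drawn say about who joins whom? `COC[C@:1]1(C(=O)OC)[C:3](C)(C)[S:2][O:5][CH2:8]1` holds a ring of five atoms, running C1, C3, S2, O5, C8 and back to C1. Three of these atoms come from one partner and two from the other. C3 meets C1, which places the carbon with two methyl groups next to the carbon with the methoxymethyl and ester groups. O5 meets C8, the methylene end. C1 is now bonded to four carbons. The formal charges on S2 and O5 stand nowhere in the product.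

Which bonds must change to get there? C3-C1 forms and O5-C8 forms, both in the same step. C3-S2 drops to a single bond, and C1-C8 drops to a single bond. At the saddle point the reacting atoms form a ring of five atoms, and the shape of that transition state is endo, with the ester carbonyl group s-trans to the reacting C1-C8 double bond.

How high is the barrier of this step? Energies are electronic, at B3LYP-D3(BJ)/def2-SVP; the barrier is counted from the complex of the two partners; each number in a solvent rests on single points at the gas-phase geometries and is set against the gas phase; 0.5 kcal/mol or less counts as about the same. The calculation finds a barrier of 18.1 kcal/mol in the gas phase.

In the conductor-like model acetonitrile raises the barrier by 1.5 kcal/mol and toluene raises it by 0.8 kcal/mol. As drawn, S2 stands between C3 and O5 on both sides of the reaction. In SMD acetonitrile raises the barrier by 1.1 kcal/mol and toluene raises it by 0.5 kcal/mol: the second counts as about the same as in the gas phase. C1 keeps its ester group and its methoxymethyl group on both sides as drawn. Which of the two continuum models is used, the conductor-like one or SMD, moves the barrier by no more than 0.5 kcal/mol for either solvent.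

The charges are IAO charges. The labelled atoms are C1 and C8 of the alkene and C3, S2 and O5 of the other partner, and at them C3-C1 and O5-C8 form and C3-S2 and C1-C8 drop to single bonds. The labelled atoms bear 0.50 e less charge, whatever its sign, at the transition state than at the reactant end of the path. Take 100 steps computed alike whose labelled atoms bear over 0.10 e less charge, signs aside, at the transition state: acetonitrile in the conductor-like model lowers the barrier in 31 of them, leaves it about the same in 35 and raises it in 34; this step is among the 34 with the higher barrier; in SMD acetonitrile raises this step's barrier. A basis as small as def2-SVP describes oxidised sulfur poorly. B3LYP-D3(BJ)/def2-SVP puts this step's gas-phase barrier too low: on the same geometries ωB97M-V/def2-TZVP gives 27.0 kcal/mol.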